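When the ketene `O=C=CCl` meets the aldehyde `CC(C)C=O`, how do the path to the trans lactone and the path to the cis lactone compare at their transition states?

Both paths share their starting structures and their whole list of bond changes. Written with labels, the two partners are `O=[C:1]=[CH:6]Cl` and `CC(C)[CH:9]=[O:4]`. The ketene brings C6, which bears the chlorine, and the carbonyl carbon C1, which keeps its own oxygen from start to end. The aldehyde brings C9, which bears the isopropyl group, and its oxygen O4. Two new bonds must form, C6-C9 and C1-O4. Each joins an atom of the ketene to an atom of the aldehyde. C6-C1 drops to a single bond, and C9-O4 drops to a single bond. No bond breaks, and every atom of both partners ends up in the lactone. The product holds a four-membered ring of one oxygen and three carbons, with the chlorine and the isopropyl group on neighbouring ring carbons.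

The fork therefore lies in the name of each path and in the relative configuration that the name stands for. The connections are the same in both products, and the two ring carbons with their substituents are what separate them. The trans lactone path runs `O=[C:1]=[CH:6]Cl.CC(C)[CH:9]=[O:4]>>CC(C)[C@@H:9]1[C@@H:6](Cl)[C:1](=O)[O:4]1` and ends in `CC(C)[C@H]1OC(=O)[C@@H]1Cl`. The cis lactone path runs `O=[C:1]=[CH:6]Cl.CC(C)[CH:9]=[O:4]>>CC(C)[C@H:9]1[C@@H:6](Cl)[C:1](=O)[O:4]1` and ends in `CC(C)[C@@H]1OC(=O)[C@@H]1Cl`.

That leaves several open questions. How far have the new bonds come at each transition state? What barrier does each path have? Can a winner be named between the two? Where do the two transition states differ? How do the two reactions end?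

A word on terms comes before the geometry: by bond order is meant the Wiberg bond order in the IAO basis, by charge the IAO charge, at B3LYP-D3(BJ)/def2-SVP.

Take the trans lactone path. The optimised structure has lengths of 2.43 Å for C6-C9 and 1.71 Å for C1-O4 at the transition state of the trans lactone path. Now turn to the cis lactone path, with the same two bonds in the making. Its optimised structure has lengths of 2.32 Å for C6-C9 and 1.81 Å for C1-O4 at the transition state of the cis lactone path. As for the position of these structures on the path, the transition state is early in both paths.

With both structures in hand, the energies come next. What follows is electronic energy at ωB97M-V/def2-TZVP on geometries from B3LYP-D3(BJ)/def2-SVP in the gas phase wherever nothing else is named, with each barrier counted from the separated molecules. Set side by side, the barrier in electronic energy above the separated molecules at ωB97M-V/def2-TZVP//B3LYP-D3(BJ)/def2-SVP in the gas phase on the cis lactone path, 17.0 kcal/mol, and that on the trans lactone path, 16.4 kcal/mol, are about the same.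

The verdict rests on the gap between these two barriers. In the calculation, the barrier in electronic energy above the separated molecules at ωB97M-V/def2-TZVP//B3LYP-D3(BJ)/def2-SVP in the gas phase of the trans lactone path and that of the cis lactone path lie 0.6 kcal/mol apart, which counts as about the same. Put as a verdict, the trans lactone path and the cis lactone path lie too close to name a winner.

What, then, differs between the two transition states? Begin with the new bond between the two carbons. C6-C9 at the transition state of the cis lactone path, 2.32 Å, is shorter than that bond at the transition state of the trans lactone path, 2.43 Å. Next comes the new bond between the aldehyde oxygen and the ketene carbon. C1-O4 at the transition state of the cis lactone path, 1.81 Å, is longer than that bond at the transition state of the trans lactone path, 1.71 Å.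

The charges are the other place to look. For the carbon atoms of the forming ring, the two paths are about the same in the charge on C6, the charge on C1 and the charge on C9, all at the transition state. The oxygen of the aldehyde is the remaining atom to ask about. Here the charge on O4 at the transition state of the trans lactone path, -0.34 e, is more positive than that at the transition state of the cis lactone path, -0.39 e.

How do the two paths end, once the ring has closed? In the calculation, the reaction energy in electronic energy between the separate, relaxed molecules of the two sides at ωB97M-V/def2-TZVP//B3LYP-D3(BJ)/def2-SVP in the gas phase on the cis lactone path, -38.5 kcal/mol, and that on the trans lactone path, -39.1 kcal/mol, are about the same.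

A second look at the barriers comes from the method of the geometries, where the barrier in electronic energy above the separated molecules at B3LYP-D3(BJ)/def2-SVP in the gas phase on the cis lactone path, 13.3 kcal/mol, and that on the trans lactone path, 12.5 kcal/mol, are about the same.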